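How high is the barrier to this motion in the molecule below? The structure to read is `[C@@H:8]1([C@@H:7](O)c2ccccc2)[CH2:9][C@H:1]([CH2:5]C=C)[C@@H:4]([c:3]2ccccc2)[O:6][CH2:2]1`. Its moving part is the ring itself, C1-C4-O6-C2-C8-C9, with O6 as its only oxygen, lying between C4 and C2. An allyl group hangs on C1 through C5, and a phenyl group sits on C4 through C3. On C8 stands a hydroxybenzyl arm through C7, which carries the hydroxyl and another phenyl group. The ring carbons C2 and C9 carry only hydrogens. Start and end share one drawing, and the change lies wholly in the ring's shape. The motion is a tetrahydropyran ring passing out of its chair. The chair is the one in which C5 on C1 is equatorial, C3 on C4 is equatorial and C7 on C8 is equatorial. The ring starts as a chair and finishes as a twist-boat. The neural network potential OrbMol v2 provided the structures and energies.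

The forecaster began from the fact that nothing in this chair was strained, which made the start a deep minimum that the ring gained nothing by leaving. Its baseline was the parent oxygen ring, judged a little easier to distort than cyclohexane, because the shorter, softer carbon–oxygen bonds and the absence of hydrogens on O6 eased torsional strain. It then reasoned that C4 and C8 lay across the ring from each other, so that a twist-boat could keep the phenyl group and the hydroxybenzyl arm roughly pseudo-equatorial and limit their penalty, though that placement is probably mistaken, as the two groups are trans and a twist-boat would make both isoclinal or one pseudo-axial. The allyl group on C1 looked like the real problem, since its torsion against the phenyl group on C4 had to change as the C1-C4 bond twisted, opening the gauche pair or pressing it together and pushing one group toward an isoclinal position, at a net cost only partly offset by dispersion contact. The hydroxyl on C7 was mistakenly judged able to reach O6 weakly in the chair, where the equatorial arm in fact holds it too far away, and on that premise to keep or slightly improve the supposed contact in the twist-boat, for a small stabilisation only. The flexible side chains were taken to rotate away from contacts rather than add much to the barrier. The forecast therefore settled on a slightly higher barrier and a slightly less stable twist-boat than in the parent ring.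

The calculation follows the same ring atoms from start to end. Barriers start from the starting minimum, in gas-phase electronic energy. The ring faces a climb of 10.4 kcal/mol to the saddle point. A single starting conformer lies behind the barrier. For the barrier the forecast was 10.8 kcal/mol, 0.4 kcal/mol too high. Counted from the start, the final form is 7.0 kcal/mol higher. For the end minus the start the guess stood at 6.3 kcal/mol, 0.7 kcal/mol too low. The twist-boat holds the ring behind 3.4 kcal/mol for the reverse step. The potential approximates ωB97M-V/def2-TZVPD. The total pucker of the ring is 0.58 Å in the chair, 0.59 Å in the transition state and 0.76 Å in the twist-boat. Other ways out of this chair, and the other chair, were not computed.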